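The bonds at issue in `CC[C@H:3]1[C:8](=O)[CH:4]=[C:5]1c1ccccc1>>CC/[CH:3]=[C:5](/c1ccccc1)[CH:4]=[C:8]=O` are C8-C3, C8-C4, C4-C5 and C5-C3.

As drawn, from left to right, this step is an electrocyclic ring opening of a cyclobutenone to a vinylketene.

The reactant is a four-membered ring of C3, C8, C4 and C5. C8 is the carbonyl carbon of that ring, and C4-C5 is its carbon-carbon double bond. C3 is a stereocentre that bears the ethyl group and one hydrogen, C4 bears one hydrogen, and C5 bears the phenyl group. C8-C3 breaks, which opens the ring to an acyclic chain. C4-C5 drops to a single bond. C5-C3 rises to a double bond, with the ethyl group on one end and the phenyl group on the other. The drawing of the product places the ethyl group and C4 cis across C5-C3. C8-C4 also rises to a double bond, and C8 then has a double bond to C4 and a double bond to oxygen, the ketene unit of the product. The stereocentre at C3 has no counterpart in the product, where C3 is an alkene carbon.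

Barriers are told in electronic energy, at B3LYP-D3(BJ)/def2-SVP; a barrier is counted from the reactant at its lowest located minimum; no structure was relaxed in a solvent model: each such model acts on the gas-phase geometries as they are.

For this step the calculation gives a barrier of 28.5 kcal/mol in the gas phase and of 30.6 kcal/mol in a conductor-like polarizable continuum model of acetonitrile; that makes a shift of +2.1 kcal/mol.

In the class as counted, 919 steps, a median shift of +1.4 kcal/mol is found, and a span of +0.4 kcal/mol to +2.1 kcal/mol for eight of ten; this step belongs to those counted and lies at the upper edge of that span.

With a further step of the class in view, the barrier in the gas phase plus 1.4 kcal/mol serves as the estimate of the one in the conductor-like model of acetonitrile, plus or minus 1.0 kcal/mol (so far does the span reach from its median); what the margin covers is the shift's spread among the counted steps, not a model's error; the margin of this class is larger than half of its median shift (1.0 kcal/mol against 1.4 kcal/mol): in eight of ten counted steps the barrier shifts the same way, by +0.4 kcal/mol at one end and +2.1 kcal/mol at the other.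

On the present step 28.5 kcal/mol plus 1.4 kcal/mol comes out at 29.9 kcal/mol; the calculation in the conductor-like model of acetonitrile gives 30.6 kcal/mol; the gap, 0.7 kcal/mol, lies inside the margin; the barrier in the gas phase, left as it is, lies 2.1 kcal/mol from the value computed in the conductor-like model of acetonitrile.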